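`N#Cc1c[c:1]([F:8])[c:9](-[c:3]2[c:5]3[cH:2]ccc(-c4ccc(F)cc4F)n3cc[c:6]2=[O:7])[c:4]([F:10])c1`

We begin with the ring that moves: the cyanophenyl ring, with F8 on C1 and F10 on C4, hangs from C3 of a fused ring system through the bond C9-C3. We put the whole molecule on the board: `N#Cc1c[c:1]([F:8])[c:9](-[c:3]2[c:5]3[cH:2]ccc(-c4ccc(F)cc4F)n3cc[c:6]2=[O:7])[c:4]([F:10])c1`. Geometries and energies come from OrbMol v2, a neural network potential. We now read the drawing around that one bond, with the cyano group pointing straight away from it. The step is a turn about the bond between two aromatic rings, through the plane. Of the four atoms beside the axis, C1 bears a fluorine, C4 bears a fluorine, C6 bears a carbonyl oxygen and C5 belongs to a fused ring. Going through the plane brings C4 past C6 and C1 past C5. A turn in the opposite sense is equivalent in the drawing, as one ring is symmetric about the axis, and was not computed.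

The forecaster, working from the drawing alone, saw one flat arrangement to cross, with both ortho fluorines reaching their obstacles at the same moment. H2 was read as pointing into the bay and acting like a real ortho substituent, which made the contact with F8 severe. F10 meeting O7 counted as both steric and strongly electrostatic, as it forced electron-rich atoms together. The electron-poor ring had lost little by twisting and the ring bearing the carbonyl gained little from the aryl group, so almost nothing offset these contacts in the flat form. The forecaster therefore placed the start strongly twisted but short of perpendicular, with a tilt that let F10 sit away from O7 and gave F8 a weak contact with H2. For the barrier, the reasoning began from a biaryl with fluorine at every ortho position, where the small size of fluorine kept the cost moderate, and then added for the peri hydrogen and the carbonyl. Splaying of the angles at C3, bending at C9 and bowing of the fused ring took part of that back, leaving a moderate to high cost and slow rotation.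

Now we turn to the calculation. The measure is electronic energy in the gas phase, the zero the starting form. It finds a saddle point 28.5 kcal/mol above the start. Only one starting conformer was followed. End minus start comes to 0.1 kcal/mol, and the two count as level. The potential was trained to reproduce ωB97M-V/def2-TZVPD. We walk the path on the board, from the start through the saddle point and on to the end. At the start the twist of one ring against the other is about 65°, at the saddle point 9°, at the end about 65°. At the saddle point the torsion angle C4-C9-C3-C5 comes to 172°. We then read the frame around the moving bond. C9-C3 keeps the value 1.48 Å from start to end. The angle C1-C9-C3 is 123° at the start, 128° at the saddle point and 123° at the end. Now we mark the passing contacts on the board. Where C4 passes C6, the nearest approach is F10···O7 at 2.46 Å. Where C1 passes C5, the nearest approach is F8···H2 at 2.09 Å. Last, we hold these numbers against the forecast. The guess for the twist at the start, 74°, lay about 9° too wide. The guess for the barrier, 19.0 kcal/mol, lay 9.5 kcal/mol too low.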